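Look at the structures as drawn, and start with the groups on the reacting atoms: `Br[C:2]([CH:6]=[CH2:7])=[CH2:3].CCOC(=O)C[CH:5]=[O:4]>>CCOC(=O)C[C@@H:5]1[CH2:3][C:2](Br)=[CH:6][CH2:7][O:4]1`. On the left you have a chain of four carbons with two double bonds. Bromine sits on C2, right next to the methylene end C3, and the other end, C7, carries hydrogen alone. What about the second molecule? C5 is the aldehyde carbon, double-bonded to O4, and beside it stands a methylene carbon that carries the ester group.

What must change? C3-C5 forms and C7-O4 forms, so a ring of six atoms closes through O4, C5, C3, C2, C6 and C7. C5-O4 drops to a single bond, as do C3-C2 and C6-C7, while C2-C6 rises to a double bond. Bromine stays on C2.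

The step drawn here, read from left to right, is a hetero-Diels-Alder reaction of a diene with a heterodienophile.

At the saddle point the reacting atoms form a ring of six atoms, and the shape is endo. The saddle point and the minima on both sides were optimised at B3LYP-D3(BJ)/def2-SVP in the gas phase. Every other level here is a single point on those geometries. So you have two open questions: how high is the barrier at the level of the geometry, and what do the other levels give for this same saddle point?

Unless the sentence names something else, read every energy as electronic energy at B3LYP-D3(BJ)/def2-SVP in the gas phase and every barrier as measured from the separated molecules.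

Begin with the level of the geometry: the step has a barrier of 15.1 kcal/mol in electronic energy above the separated molecules at B3LYP-D3(BJ)/def2-SVP in the gas phase. The next single point gives a barrier of 24.8 kcal/mol in electronic energy above the separated molecules at B3LYP/6-31G(d)//B3LYP-D3(BJ)/def2-SVP in the gas phase. For the remaining single point, the calculation arrives at a barrier of 16.7 kcal/mol in electronic energy above the separated molecules at PBE0-D3(BJ)/def2-TZVP//B3LYP-D3(BJ)/def2-SVP in the gas phase.

And the two ends of the step? Take the levels in the same order. From the two starting molecules to the ring, you find a reaction energy of -30.6 kcal/mol in electronic energy between the separate, relaxed molecules of the two sides at B3LYP-D3(BJ)/def2-SVP in the gas phase. The next single point yields a reaction energy of -25.0 kcal/mol in electronic energy between the separate, relaxed molecules of the two sides at B3LYP/6-31G(d)//B3LYP-D3(BJ)/def2-SVP in the gas phase. The remaining one comes to a reaction energy of -33.8 kcal/mol in electronic energy between the separate, relaxed molecules of the two sides at PBE0-D3(BJ)/def2-TZVP//B3LYP-D3(BJ)/def2-SVP in the gas phase.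

Now back to the barrier: how large is the shift at each level, set against the level of the geometry? Keep the same order once more. Going from B3LYP-D3(BJ)/def2-SVP to B3LYP/6-31G(d)//B3LYP-D3(BJ)/def2-SVP, in electronic energy in the gas phase, raises the barrier, counted from the separated molecules, by 9.7 kcal/mol. Going from B3LYP-D3(BJ)/def2-SVP to PBE0-D3(BJ)/def2-TZVP//B3LYP-D3(BJ)/def2-SVP, in electronic energy in the gas phase, raises the barrier, counted from the separated molecules, by 1.6 kcal/mol.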